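The bonds to be made and broken are read from the labelled reaction `C[Si](C)(C)C/[C:3]([CH-:9][N+:4]#[C:6]C)=[N:7]\C>>C[Si](C)(C)C[c:3]1[cH:9][n:4][c:6](C)[n:7]1C`. As drawn, from left to right, this step is a ring closure of a C-imidoyl nitrile ylide to an imidazole. One bond forms, C6-N7, and no pair of atoms loses its connection outright. The reactant is an open chain. C6 carries a methyl group and is triply bonded to N4, which bears a formal positive charge. N4 is joined to C9, a carbon with one hydrogen and a formal negative charge. C9 is joined to C3, and C3 is doubly bonded to N7. A trimethylsilylmethyl group sits at C3 and a methyl group at N7. The new bond joins the two ends of this chain, C6 and N7. The product is a neutral five-membered ring of three carbons and two nitrogens. Written with localised bonds, the ring shows three further changes: C9-C3 rises to a double bond, C3-N7 drops to a single bond, and C6-N4 drops to a double bond. In the product, N7 is bonded to three atoms, C3, C6 and its methyl carbon, while N4 is bonded to two, C6 and C9, and neither N4 nor C9 bears a formal charge. The energies are electronic, in the gas phase; both levels are run on one set of geometries, from B3LYP-D3(BJ)/def2-SVP; each reaction energy is taken between the reactant and the product, each at its lowest located minimum. At B3LYP/def2-SVP this step's reaction energy is -58.9 kcal/mol; at B3LYP-D3(BJ)/def2-SVP it is -59.1 kcal/mol; the shift is -0.2 kcal/mol. Among the 43 steps counted for this class, the median shift is -2.1 kcal/mol, with eight of ten between -2.8 kcal/mol and -0.8 kcal/mol; this step is among those counted and lies over that span. With a further step of this class in hand, the class's rule gives that step's reaction energy at B3LYP-D3(BJ)/def2-SVP as the one at B3LYP/def2-SVP less 2.1 kcal/mol, give or take 1.3 kcal/mol, that span's farthest reach from its median; the margin tells how well the one level can stand in for the other in this class, not how accurate either is. This step by the rule: -58.9 kcal/mol less 2.1 kcal/mol comes to -61.0 kcal/mol; at B3LYP-D3(BJ)/def2-SVP the calculation gives -59.1 kcal/mol; the difference, 1.9 kcal/mol, is outside the margin.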